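The diene `[CH2:9]=[CH:5][C:4](=[CH2:2])Br` carries a bromine on C4, one of its two inner carbons; its ends C2 and C9 are plain methylene groups. The aldehyde `[O:7]=[CH:6]C(F)(F)F` has a trifluoromethyl group on the carbonyl carbon C6, next to O7. To reach `FC(F)(F)[C@@H:6]1[CH2:2][C:4](Br)=[CH:5][CH2:9][O:7]1`, C2-C6 forms and C9-O7 forms, C4-C5 rises to a double bond while C2-C4, C5-C9 and C6-O7 drop to single bonds, and a six-membered ring with one oxygen results.

How high should the climb be? The forecaster reasoned that the trifluoromethyl group pulls density from the carbonyl carbon and makes it a good partner for the diene's end carbon. It thought that the bromine neither helps nor hinders greatly. The barrier was therefore expected to lie below that of a plain carbonyl and above that of a classic all-carbon case with a strong acceptor.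

How much energy should be set free? The forecaster argued that trading two pi bonds for two sigma bonds would release energy, though the release should be held back by the strength of the carbonyl pi bond.

To quote any energy, a convention is needed: the level is ωB97M-V/def2-TZVP//B3LYP-D3(BJ)/def2-SVP in the gas phase and the energies are given in electronic energy, unless something else is named; a barrier is counted from the separated molecules. For the endo saddle point with its ring of six reacting atoms the calculation finds a barrier of 17.3 kcal/mol in electronic energy above the separated molecules at ωB97M-V/def2-TZVP//B3LYP-D3(BJ)/def2-SVP in the gas phase. On that height, the blind forecast of 20.0 kcal/mol for the barrier in electronic energy above the separated molecules at ωB97M-V/def2-TZVP//B3LYP-D3(BJ)/def2-SVP in the gas phase came out 2.7 kcal/mol too high. The blind forecast of -25.0 kcal/mol for the reaction energy in electronic energy between the separate, relaxed molecules of the two sides at ωB97M-V/def2-TZVP//B3LYP-D3(BJ)/def2-SVP in the gas phase came out 11.6 kcal/mol too high.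

What does the kind of energy do to this number? With vibrations in their ground state included, the result is a barrier of 19.2 kcal/mol in electronic energy with zero-point energy above the separated molecules at ωB97M-V/def2-TZVP//B3LYP-D3(BJ)/def2-SVP in the gas phase. The enthalpy of activation is the difference in heat content between the saddle point and the starting molecules, thermal terms included. Here it comes as a barrier of 18.3 kcal/mol in enthalpy above the separated molecules at ωB97M-V/def2-TZVP//B3LYP-D3(BJ)/def2-SVP in the gas phase. The next kind yields a barrier of 32.9 kcal/mol in free energy (harmonic, 1 atm) above the separated molecules at ωB97M-V/def2-TZVP//B3LYP-D3(BJ)/def2-SVP in the gas phase. Treating the soft vibrations differently leads to a barrier of 33.4 kcal/mol in free energy (low modes after Grimme, 1 atm) above the separated molecules at ωB97M-V/def2-TZVP//B3LYP-D3(BJ)/def2-SVP in the gas phase. Changing the standard state of the harmonic value produces a barrier of 31.0 kcal/mol in free energy (harmonic, 1 M) above the separated molecules at ωB97M-V/def2-TZVP//B3LYP-D3(BJ)/def2-SVP in the gas phase.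

What do other levels say about the same structures? Side by side, on the geometries optimised at B3LYP-D3(BJ)/def2-SVP, the saddle point's and those of the minima on both sides, the barrier in electronic energy above the separated molecules in the gas phase comes to 11.0 kcal/mol at B3LYP-D3(BJ)/def2-SVP, 13.0 kcal/mol at M06-2X/6-31G(d), 14.7 kcal/mol at ωB97X-D/def2-SVP and 17.3 kcal/mol at ωB97M-V/def2-TZVP.

And a surrounding medium? For the polar one, going from the gas phase to a conductor-like polarizable continuum model of acetonitrile at B3LYP-D3(BJ)/def2-SVP, in electronic energy, moves the barrier, counted from the separated molecules, by 0.4 kcal/mol, which counts as about the same. For toluene, going from the gas phase to the SMD (solvation model based on density) continuum model of toluene at B3LYP-D3(BJ)/def2-SVP, in electronic energy, moves the barrier, counted from the separated molecules, by 0.6 kcal/mol, which counts as about the same.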